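The forecaster had the two drawn structures, the list of bonds that change, and the level of theory and the medium. It had no geometry and no energy from the calculation.

The reactant is `CC[C@H]1[O:5][C@H:3]2C[C@@H:8]12`, an ether ring fused to a three-membered carbon ring, with an ethyl group on the carbon next to O5. The product is `CC[C@H]1[O+:5]=[C-:3]C[CH2:8]1`, a single five-membered ring. Between the two drawings C3-C8 breaks, C3-H3 breaks and C8-H3 forms. In the product drawing C3 carries a formal negative charge and O5 a formal positive charge. The three reacting atoms C3, C8 and H3 make up a three-membered ring at the saddle point.

The forecaster reasoned that the reactant pays for turning two ordinary bonds into a divalent carbon at C3. It thought that only the lone pair on O5 would soften this cost, and it expected the opening of the small ring to help somewhat. The forecaster concluded that the product should lie high above the reactant, so that the saddle point would look like the product. The forecaster pictured H3 sitting close to C8, and it expected the old bond to C3 to be long but still felt. The ethyl group was thought to count for nearly nothing. The oxygen was expected to bring the barrier down without making the step cheap, and the forecaster guessed the barrier on that reasoning.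

Now the calculated geometry. The reactant has C3-H3 at 1.08 Å in the reactant as the data set optimised it and C3-C8 at 1.50 Å. The saddle point shows 1.30 Å for C8-H3 and 1.37 Å for C3-H3 and 1.82 Å for C3-C8 at the transition state. The new bond comes out as C8-H3 at 1.09 Å in the product as the data set optimised it.

Lengths alone leave open how much bonding each contact holds. For that, the bond orders are of Wiberg's kind, in the IAO basis and the charges are IAO charges, at B3LYP-D3(BJ)/def2-SVP on the data set's geometries. The calculation gives a bond order of 0.46 for C8-H3 at the transition state, a bond order of 0.44 for C3-H3 and a bond order of 0.52 for C3-C8. On how far each has come: C8-H3 has made 48% of its change in bond order, and C3-H3 has made 52% of its change in bond order. For the ring bond, C3-C8 has made 46% of its change in bond order. Over all of them, on average the three forming and breaking bonds stand at 49% of their change in bond order, and the calculation gives a synchronicity of 0.96 at the transition state. The migrating hydrogen appears as H3 with a charge of 0.14 e in the reactant as the data set optimised it and as H3 with a charge of 0.17 e at the transition state.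

The remaining question is how high the step stands. For the energies, the level is ωB97X-D3/def2-TZVP in the gas phase and the energies are given in electronic energy, unless something else is named; a barrier is counted from the reactant as the data set optimised it. The energies at ωB97X-D3/def2-TZVP are those of the data set of Grambow, Pattanaik and Green; the set checked that the motion of the imaginary mode fits the bonds that change and reports no path followed down from the saddle point; bond orders, charges and any energy named at B3LYP-D3(BJ)/def2-SVP are ours, on the data set's geometries. The calculation gives a barrier of 59.2 kcal/mol in electronic energy at ωB97X-D3/def2-TZVP in the gas phase (above the reactant as the data set optimised it). The two sides differ by a reaction energy of 7.1 kcal/mol in electronic energy at ωB97X-D3/def2-TZVP in the gas phase (between the two sides as the data set optimised them). For the way back the calculation gives a 52.1 kcal/mol reverse barrier in electronic energy at ωB97X-D3/def2-TZVP in the gas phase (above the product as the data set optimised it).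

That leaves the verdicts, item by item. On the height of the step: the blind forecast of 68.0 kcal/mol for the barrier in electronic energy at ωB97X-D3/def2-TZVP in the gas phase (above the reactant as the data set optimised it) came out 8.8 kcal/mol too high. On the look of the saddle point: the blind forecast that the transition state would be late does not hold: this is a central transition state. On the new bond to hydrogen: the blind forecast of 1.22 Å for C8-H3 at the transition state came out 0.08 Å too short, which counts as a hit. On the old bond to hydrogen: the forecast of 1.50 Å for C3-H3 came out 0.13 Å too long, which counts as a hit.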